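`C[C@@H:6]1[C:5](=O)[CH:4]=[C:9]1[N+](=O)[O-]`

Four carbons make up the ring of the reactant. C9 carries the nitro group and is double-bonded to C4, which bears one hydrogen. C6, the other neighbour of C9, carries a methyl group and one hydrogen. C5 is the carbonyl carbon, and it closes the ring between C4 and C6.

The step as drawn is `C[C@@H:6]1[C:5](=O)[CH:4]=[C:9]1[N+](=O)[O-]>>C/[CH:6]=[C:9](\[N+](=O)[O-])[CH:4]=[C:5]=O`. As drawn, from left to right, this step is an electrocyclic ring opening of a cyclobutenone to a vinylketene.

Which bonds change? C5-C6 breaks, and the ring is gone. C5-C4 rises to a double bond, so C5 ends up doubly bonded to both C4 and its oxygen. C9-C6 rises to a double bond as well, and C4-C9 drops to a single bond. The nitro group stays on C9 and the methyl group stays on C6.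

Where do the structures behind the energies come from? The saddle point and the minima on both sides were optimised at B3LYP-D3(BJ)/def2-SVP in gas phase. Every other level named below is a single point on those same structures.

How high is the saddle point between the two ends, and what does each level give for it? Unless something else is named, an energy here is an electronic energy at B3LYP-D3(BJ)/def2-SVP in the gas phase and a barrier is counted from the minimum at the reactant end of the path. At the level of the optimisation, the opening of the ring meets a 22.0 kcal/mol barrier at B3LYP-D3(BJ)/def2-SVP in the gas phase, in electronic energy, above the minimum at the reactant end of the path.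

What do the other levels give on these structures? A single point gives a 23.0 kcal/mol barrier at B3LYP/6-31G(d)//B3LYP-D3(BJ)/def2-SVP in the gas phase, in electronic energy, above the minimum at the reactant end of the path. A second one gives a 22.6 kcal/mol barrier at B3LYP-D3(BJ)/6-31G(d)//B3LYP-D3(BJ)/def2-SVP in the gas phase, in electronic energy, above the minimum at the reactant end of the path. The third assigns the step a 24.5 kcal/mol barrier at PBE0-D3(BJ)/def2-SVP//B3LYP-D3(BJ)/def2-SVP in the gas phase, in electronic energy, above the minimum at the reactant end of the path. The fourth returns a 24.9 kcal/mol barrier at M06-2X/def2-TZVP//B3LYP-D3(BJ)/def2-SVP in the gas phase, in electronic energy, above the minimum at the reactant end of the path, and the fifth returns a 26.0 kcal/mol barrier at ωB97M-V/def2-TZVP//B3LYP-D3(BJ)/def2-SVP in the gas phase, in electronic energy, above the minimum at the reactant end of the path.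

What of the two ends of the path, the ring and the open chain? At the level of the optimisation, the step has a -8.3 kcal/mol reaction energy at B3LYP-D3(BJ)/def2-SVP in the gas phase, in electronic energy, between the minima at the two ends of the path. The single points, taken in the same sequence, begin with a -6.1 kcal/mol reaction energy at B3LYP/6-31G(d)//B3LYP-D3(BJ)/def2-SVP in the gas phase, in electronic energy, between the minima at the two ends of the path and a -6.4 kcal/mol reaction energy at B3LYP-D3(BJ)/6-31G(d)//B3LYP-D3(BJ)/def2-SVP in the gas phase, in electronic energy, between the minima at the two ends of the path. Next comes a -3.7 kcal/mol reaction energy at PBE0-D3(BJ)/def2-SVP//B3LYP-D3(BJ)/def2-SVP in the gas phase, in electronic energy, between the minima at the two ends of the path. The remaining two are a -7.0 kcal/mol reaction energy at M06-2X/def2-TZVP//B3LYP-D3(BJ)/def2-SVP in the gas phase, in electronic energy, between the minima at the two ends of the path and a -4.2 kcal/mol reaction energy at ωB97M-V/def2-TZVP//B3LYP-D3(BJ)/def2-SVP in the gas phase, in electronic energy, between the minima at the two ends of the path.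

How far does each barrier stand from the value at the level of the optimisation? Taking the single points once more in their sequence, in electronic energy in the gas phase, the change from B3LYP-D3(BJ)/def2-SVP to B3LYP/6-31G(d)//B3LYP-D3(BJ)/def2-SVP moves the barrier, counted from the minimum at the reactant end of the path, by 1.0 kcal/mol: the two values count as about the same. For the second single point, in electronic energy in the gas phase, the change from B3LYP-D3(BJ)/def2-SVP to B3LYP-D3(BJ)/6-31G(d)//B3LYP-D3(BJ)/def2-SVP moves the barrier, counted from the minimum at the reactant end of the path, by 0.6 kcal/mol: the two values count as about the same. For the third, in electronic energy in the gas phase, the change from B3LYP-D3(BJ)/def2-SVP to PBE0-D3(BJ)/def2-SVP//B3LYP-D3(BJ)/def2-SVP raises the barrier, counted from the minimum at the reactant end of the path, by 2.5 kcal/mol. For the fourth, in electronic energy in the gas phase, the change from B3LYP-D3(BJ)/def2-SVP to M06-2X/def2-TZVP//B3LYP-D3(BJ)/def2-SVP raises the barrier, counted from the minimum at the reactant end of the path, by 2.9 kcal/mol. Finally, in electronic energy in the gas phase, the change from B3LYP-D3(BJ)/def2-SVP to ωB97M-V/def2-TZVP//B3LYP-D3(BJ)/def2-SVP raises the barrier, counted from the minimum at the reactant end of the path, by 4.0 kcal/mol.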